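As drawn: `[C@]1(C)(CCC=C(C)C)O[C@H]1[CH:10]=[O:9].C1C[C:3](=[CH:5]CO1)[N:8]1[C@H]([C:7](=O)[OH:1])CCC1>>C[C@@]1(CCC=C(C)C)O[C@H]1[C@H:10]([C@H:5]1COCC/[C:3]1=[N+:8]1\CCC[C@H]1[C:7](=O)[O-:1])[OH:9]`. C10 is an aldehyde carbon carrying O9, and it is bonded to a carbon of an epoxide ring. C3 and C5 are the two carbons of the enamine double bond, in a ring that also holds an ether oxygen. N8, the nitrogen of a pyrrolidine ring, is bonded to C3. The ring carbon next to N8 carries the carboxylic acid, with C7 as its carbon and H1 on O1. On the right, C10-C5 forms, O9-H1 forms and H1-O1 breaks, leaving a hydroxyl group on C10, an iminium across N8 and C3, and a carboxylate. The step is an addition of a proline enamine to an aldehyde.

The forecaster reasoned that the epoxide oxygen would make C10 a stronger electrophile. The acid was thought to activate the aldehyde further. It expected the ether oxygen near C5 to leave that carbon slightly less electron-rich. The forecaster argued that attraction between the two partners should offset the climb. For the overall energy, the forecaster judged that trading a carbon-oxygen pi bond and an acid hydroxyl for a carbon-carbon sigma bond and an alcohol would pay. It expected a charge-separated product in the gas phase to cost energy, though the carboxylate close to the iminium should win some of that back.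

For the figures here, the measure is gas-phase electronic energy, from the separate molecules, if nothing else is said. The origin of energies and coordinates is a neural network potential, OrbMol v2. The saddle point stands at a 4.9 kcal/mol barrier, in electronic energy, above the separate molecules. The blind forecast of 4.0 kcal/mol for the barrier in electronic energy above the separate molecules lies 0.9 kcal/mol under the calculated value. One starting conformer lies behind the barrier.

Now the kind of energy. The treatment of low modes after Grimme gives each vibration an entropy between that of a harmonic oscillator and that of a free rotor, closer to the rotor the softer the vibration, and leaves zero-point energy and enthalpy harmonic. The free-energy figure is a 21.3 kcal/mol barrier, in free energy (1 atm, 298 K, low modes treated after Grimme), above the separated molecules. On the scale of free energy, the barrier counted from the separated molecules lies 16.4 kcal/mol higher than in electronic energy.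

Where does the count begin? Two partners offer two zeros: the isolated molecules, or the pair lying together. The second zero gives a 15.3 kcal/mol barrier, in electronic energy, above the complex of the two partners. From the two partners' complex the electronic barrier is 10.4 kcal/mol higher than from the separate molecules. The free-energy figure on that zero is a 15.7 kcal/mol barrier, in free energy, above the two partners' complex.

The step has a -0.5 kcal/mol reaction energy, in electronic energy, from start to end of the path (counted from the reactants' complex, not from the separate molecules). It also has a -10.9 kcal/mol reaction energy, in electronic energy, between the separate, relaxed molecules of both sides. The blind forecast of -13.0 kcal/mol for the reaction energy in electronic energy between the separate, relaxed molecules of the two sides lies 2.1 kcal/mol under the calculated value. The potential approximates ωB97M-V with def2-TZVPD. A fit to DFT on like steps lowered the energy of the saddle point by three tenths of a kcal/mol. The electronic energies contain no zero-point energy, and a hydrogen moves in this step.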